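`O=C(C(F)(F)F)[C:2]1=[CH:4][C@@H:7]2O[C@H:9]1[CH:6]=[CH:8]2`

The trifluoroacetyl group sits on C2, which is joined by a double bond to C4, and C4 bears one hydrogen. The carbonyl carbon of that group is attached directly to C2 and carries the trifluoromethyl group. C2 is bonded to the bridgehead C9, and C4 to the bridgehead C7; each bridgehead bears one hydrogen, and a single oxygen links the two. A second double bond joins C6 and C8, on the other side of the bicycle, and neither of these carbons bears a substituent other than hydrogen.

The step under discussion is `O=C(C(F)(F)F)[C:2]1=[CH:4][C@@H:7]2O[C@H:9]1[CH:6]=[CH:8]2>>O=C(C(F)(F)F)[C:2]#[CH:4].o1[cH:7][cH:8][cH:6][cH:9]1`. The step drawn here, read from left to right, is a retro-Diels-Alder loss of an alkyne from a 7-oxanorbornadiene to a furan.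

Two bonds must break, C7-C4 and C9-C2. C2 and C4 leave as the two ends of a triple bond, while the oxygen and the carbons C7, C8, C6 and C9 remain as the furan ring.

The forecaster reasoned that the trifluoroacetyl group on C2 would polarize the breaking bonds and would thereby lower the barrier somewhat. The forecaster judged that the barrier should be that of bridged systems with an electron-poor alkyne partner. The forecaster expected the new furan ring and the conjugated alkyne to favour the forward direction. Against this, two carbon-carbon single bonds would be given up. The forecaster concluded that the electronic energy of the whole step should stay positive, since the two fragments should compensate those broken bonds only in part.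

How high is the saddle point between these structures? Barriers are counted from the reactant at its lowest located minimum; unless something else is named they are given in electronic energy, in the gas phase, at ωB97M-V/def2-TZVP//B3LYP-D3(BJ)/def2-SVP. The step faces a barrier of 40.3 kcal/mol in electronic energy above the reactant at its lowest located minimum at ωB97M-V/def2-TZVP//B3LYP-D3(BJ)/def2-SVP in the gas phase. The blind forecast of 27.0 kcal/mol for the barrier in electronic energy above the reactant at its lowest located minimum at ωB97M-V/def2-TZVP//B3LYP-D3(BJ)/def2-SVP in the gas phase was 13.3 kcal/mol too low.

The starting point of the count can be moved. Counted from the minimum at the reactant end of the path, the same saddle point carries a barrier of 39.0 kcal/mol in electronic energy above the minimum at the reactant end of the path at ωB97M-V/def2-TZVP//B3LYP-D3(BJ)/def2-SVP in the gas phase.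

The level can be changed as well, with the structures left as they are. With the saddle point and the minima on both sides kept as optimised at B3LYP-D3(BJ)/def2-SVP, the barrier in electronic energy above the reactant at its lowest located minimum in the gas phase comes to 31.7 kcal/mol at B3LYP-D3(BJ)/def2-SVP, 32.9 kcal/mol at B3LYP/6-31G(d), 32.1 kcal/mol at B3LYP-D3(BJ)/6-31G(d) and 40.3 kcal/mol at ωB97M-V/def2-TZVP. Set against the level of the geometries, in electronic energy in the gas phase, the change from B3LYP-D3(BJ)/def2-SVP to B3LYP/6-31G(d)//B3LYP-D3(BJ)/def2-SVP raises the barrier, counted from the reactant at its lowest located minimum, by 1.1 kcal/mol. In electronic energy in the gas phase, the change from B3LYP-D3(BJ)/def2-SVP to B3LYP-D3(BJ)/6-31G(d)//B3LYP-D3(BJ)/def2-SVP moves the barrier, counted from the reactant at its lowest located minimum, by 0.4 kcal/mol, which counts as about the same.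

Continuum media come last. Going from the gas phase to a conductor-like polarizable continuum model of acetonitrile at B3LYP-D3(BJ)/def2-SVP, in electronic energy, lowers the barrier, counted from the reactant at its lowest located minimum, by 3.7 kcal/mol, and going from the gas phase to the SMD (solvation model based on density) continuum model of acetonitrile at B3LYP-D3(BJ)/def2-SVP, in electronic energy, lowers the barrier, counted from the reactant at its lowest located minimum, by 3.6 kcal/mol. Likewise, going from the gas phase to a conductor-like polarizable continuum model of toluene at B3LYP-D3(BJ)/def2-SVP, in electronic energy, lowers the barrier, counted from the reactant at its lowest located minimum, by 1.8 kcal/mol, and going from the gas phase to the SMD (solvation model based on density) continuum model of toluene at B3LYP-D3(BJ)/def2-SVP, in electronic energy, lowers the barrier, counted from the reactant at its lowest located minimum, by 1.5 kcal/mol.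

There remains the place where the step leads. The step has a reaction energy in electronic energy between the separate, relaxed molecules of the two sides at ωB97M-V/def2-TZVP//B3LYP-D3(BJ)/def2-SVP in the gas phase that comes to 22.3 kcal/mol. The blind forecast of 8.0 kcal/mol for the reaction energy in electronic energy between the separate, relaxed molecules of the two sides at ωB97M-V/def2-TZVP//B3LYP-D3(BJ)/def2-SVP in the gas phase was 14.3 kcal/mol too low. The path has a reaction energy in electronic energy between the minima at the two ends of the path at ωB97M-V/def2-TZVP//B3LYP-D3(BJ)/def2-SVP in the gas phase that comes to 17.2 kcal/mol. The same path has a reaction energy in electronic energy between the minima at the two ends of the path at B3LYP-D3(BJ)/def2-SVP in the gas phase that comes to 13.4 kcal/mol.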